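`C1[C@@H](OC(/C=C/c2ccc(O)cc2)=O)[C@H](O)[C@H](O)C[C:6]1OC(=O)/C=C/c1ccc(O)c(c1)O.O=C(OC)[CH:2]=[CH2:1]`

A: On the substrate, C6 is a ring carbon with two ring methylene neighbours and an ester oxygen on it, and it carries the unpaired electron. In the methyl acrylate, C2 bears the ester group and C1 is the methylene end. The step as drawn: `C1[C@@H](OC(/C=C/c2ccc(O)cc2)=O)[C@H](O)[C@H](O)C[C:6]1OC(=O)/C=C/c1ccc(O)c(c1)O.O=C(OC)[CH:2]=[CH2:1]>>C([CH:2][CH2:1][C@:6]1(C[C@@H](O)[C@H]([C@H](OC(/C=C/c2ccc(O)cc2)=O)C1)O)OC(/C=C/c1cc(O)c(O)cc1)=O)(=O)OC`

B: Which bonds change?

A: C6-C1 forms, and C1-C2 drops to a single bond. In the product the unpaired electron sits on C2, next to the ester group. What happens here is an addition of a carbon radical to an alkene with an acceptor group.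

B: What would one expect from the structures alone?

A: The forecaster reasoned that C6 would be a fairly nucleophilic partner for the electron-poor alkene, and that this polar match should lower the barrier. C6 would have to pyramidalise, and it would lose the stabilisation from its oxygen substituent; both effects should raise the barrier. The forecaster assumed that attractive contacts between the partners would be partly lost on approach, which should add a little more.

B: And the forming bond?

A: The forecaster reasoned that a clearly exothermic step should come early, so the forming bond should be long at the transition state. It expected the tertiary centre to stretch that bond slightly further.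

B: What does the optimised structure have?

A: It shows C6-C1 at 2.31 Å at the saddle, beside C1-C2 measuring 1.35 Å at the saddle. The guess of 2.31 Å for C6-C1 proved right to the printed digit. The alkene bond in the reactant shows C1-C2 of length 1.32 Å at the path's start, and the product shows a C1-C2 length of 1.48 Å at the path's end, with a C6-C1 separation of 1.55 Å at the path's end.

B: How high is the climb?

A: For the energies, the measure is gas-phase electronic energy, from the partners' complex. The neural network potential OrbMol v2 provided coordinates and energies. The calculation shows a 2.7 kcal/mol barrier. The blind forecast of 9.0 kcal/mol for the barrier was 6.3 kcal/mol too high. Only one starting conformer and arrangement of the partners was followed.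

B: And the energy of the product side?

A: Next comes a -25.8 kcal/mol reaction energy between the minima at either end. The potential approximates ωB97M-V with def2-TZVPD.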